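Trust the drawing, and only the drawing, to begin with. The sultine `COC[C@H:8]1[CH:5]=[CH:1][CH2:7][O:6][S@:2]1=O` is a ring, and it can be walked atom by atom. C8 carries a methoxymethyl group and one hydrogen, and it is bonded to S2 on one side and to C5 on the other. S2 carries an exocyclic oxygen and is bonded to O6. O6 is bonded to C7, a methylene group, and C7 is bonded to C1. C5 and C1 share the ring's double bond. The drawn ring has six members. Both C8 and S2 are drawn as stereocentres.

The step as drawn is `COC[C@H:8]1[CH:5]=[CH:1][CH2:7][O:6][S@:2]1=O>>COC/[CH:8]=[CH:5]/[CH:1]=[CH2:7].O=[S:2]=[O:6]`. The step drawn here, read from left to right, is a retro-hetero-Diels-Alder loss of sulfur dioxide from a sultine to a diene.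

Compare the two sides atom by atom. C8-S2 breaks and C7-O6 breaks. C8-C5 rises to a double bond, and so does C1-C7, while C5-C1 drops to a single bond. O6-S2 rises to a double bond. Check where each ring atom ends up: C8, C5, C1 and C7 form the four-carbon chain of the diene, and S2 and O6 go into sulfur dioxide, along with the exocyclic oxygen. The methoxymethyl group stays on C8.

The drawing stops there. Energies and bond orders have to come from the calculation, and a sceptic wants their terms stated. Throughout, energies are given in electronic energy at B3LYP-D3(BJ)/def2-SVP in the gas phase, unless something else is named, and a barrier is counted from the minimum at the reactant end of the path. The bond orders are of Wiberg's kind, in the IAO basis.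

How far apart are C8 and S2, and C7 and O6, at a point on the climb? At 23% of the stretch of the path in which the bonds change the electronic energy at B3LYP-D3(BJ)/def2-SVP in the gas phase is 10.0 kcal/mol above the minimum at the reactant end of the path, with C8-S2 at 2.11 Å (bond order 0.65), C7-O6 at 1.51 Å (0.87).

Now for the saddle point itself, which has to be located and not assumed. Where does the transition state lie? The transition state lies at 50% of the stretch of the path in which the bonds change. How high does it stand? The calculation reports a barrier of 22.4 kcal/mol in electronic energy above the minimum at the reactant end of the path at B3LYP-D3(BJ)/def2-SVP in the gas phase. Beside it stands a barrier of 26.7 kcal/mol in electronic energy above the minimum at the reactant end of the path at ωB97M-V/def2-TZVP//B3LYP-D3(BJ)/def2-SVP in the gas phase.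

How far have the two breaking bonds, C8-S2 and C7-O6, come at that saddle point? The two breaking bonds have made 57% of their change in bond order at the transition state, on average: by that measure (under 40% early, over 60% late) it is central; where it lies on the way, in per cent of the stretch, is another measure. The path runs in one stage.

On the descent, what remains of C8-S2 and C7-O6? At 77% of the stretch of the path in which the bonds change the electronic energy at B3LYP-D3(BJ)/def2-SVP in the gas phase is 17.0 kcal/mol above the minimum at the reactant end of the path, with C8-S2 at 2.52 Å (bond order 0.16), C7-O6 at 2.34 Å (0.12). The point at 77% of that stretch is not the path's end: its energy stands 6.4 kcal/mol above the minimum at the product end of the path. The step carries a reaction energy in electronic energy between the minima at the two ends of the path at B3LYP-D3(BJ)/def2-SVP in the gas phase that comes to 10.6 kcal/mol.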